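What barrier does the step `CCC[CH2:3][OH:6].Clc1ccc([N:7]=[CH2:9])cc1>>CCC[CH:3]=[O:6].Clc1ccc([NH:7][CH3:9])cc1` have, and on what does the quoted number depend?

On the left, C3 carries the propyl group, a further hydrogen, H3 and the hydroxyl oxygen O6, and O6 carries H6. In the other molecule, C9 is a methylene end doubly bonded to N7, and N7 stands on a benzene ring with a chlorine para to it. H3 must leave C3 for C9, and H6 must leave O6 for N7. So H3-C3 and O6-H6 break, while H3-C9 and H6-N7 form. C3-O6 rises to a double bond and C9-N7 drops to a single bond.

The step drawn here, read from left to right, is an uncatalysed transfer of two hydrogens from an alcohol to an imine.

The forecaster judged the imine double bond a relatively high-energy one and the aldehyde carbonyl comparatively well stabilised, so the step should release energy. The chlorophenyl group was expected to have a small effect on that balance. The forecaster reasoned that the transition state would demand partial breaking of a carbon-hydrogen bond and an oxygen-hydrogen bond at once with charge separation in the ring. Lining up the two transfers was expected to be costly, and the energy released was expected to help only a little. The forecaster thought the aryl group on N7 would make C9 a slightly better hydride acceptor. It concluded that the saddle point would lie above the separated molecules.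

Here the level is ωB97M-V/def2-TZVP//B3LYP-D3(BJ)/def2-SVP in the gas phase, energies are told in electronic energy and a barrier is measured from the separated molecules, save where something else is named. The calculation gives a barrier that comes to 27.1 kcal/mol in electronic energy above the separated molecules at ωB97M-V/def2-TZVP//B3LYP-D3(BJ)/def2-SVP in the gas phase. The blind forecast of 33.0 kcal/mol for the barrier in electronic energy above the separated molecules at ωB97M-V/def2-TZVP//B3LYP-D3(BJ)/def2-SVP in the gas phase came out 5.9 kcal/mol too high.

The separated molecules are one possible zero. The two partners also meet in a complex, and that minimum is a second starting point, which yields a barrier that comes to 33.3 kcal/mol in electronic energy above the complex of the two partners at ωB97M-V/def2-TZVP//B3LYP-D3(BJ)/def2-SVP in the gas phase. The level that supplied the geometries has its own gap between the two zeros. Counted from the complex of the two partners the barrier in electronic energy at B3LYP-D3(BJ)/def2-SVP in the gas phase is 11.3 kcal/mol higher than counted from the separated molecules. One caution: in a basis of this size each partner borrows the other's basis functions once the two are close, which lowers the complex and the transition state by a few kcal/mol against the separated molecules (basis-set superposition).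

The next question is the level of theory. Keeping the structures of the saddle point and of the minima on both sides as B3LYP-D3(BJ)/def2-SVP gave them, the barrier in electronic energy above the separated molecules in the gas phase is 15.5 kcal/mol at B3LYP-D3(BJ)/def2-SVP, 24.2 kcal/mol at M06-2X/6-31G(d), 18.9 kcal/mol at PBE0-D3(BJ)/def2-TZVP, 25.0 kcal/mol at ωB97X-D/6-311+G(d,p) and 27.1 kcal/mol at ωB97M-V/def2-TZVP. Set against the geometry's own level, from B3LYP-D3(BJ)/def2-SVP to M06-2X/6-31G(d)//B3LYP-D3(BJ)/def2-SVP the barrier, counted from the separated molecules, rises by 8.7 kcal/mol; both barriers are in electronic energy in the gas phase. In the same comparison, from B3LYP-D3(BJ)/def2-SVP to PBE0-D3(BJ)/def2-TZVP//B3LYP-D3(BJ)/def2-SVP the barrier, counted from the separated molecules, rises by 3.4 kcal/mol; both barriers are in electronic energy in the gas phase. The last functional completes the series: from B3LYP-D3(BJ)/def2-SVP to ωB97X-D/6-311+G(d,p)//B3LYP-D3(BJ)/def2-SVP the barrier, counted from the separated molecules, rises by 9.5 kcal/mol; both barriers are in electronic energy in the gas phase.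

Continuum solvent comes at the end of the list. The barrier, counted from the separated molecules, rises by 2.0 kcal/mol on the way from the gas phase into a conductor-like polarizable continuum model of acetonitrile, at B3LYP-D3(BJ)/def2-SVP, in electronic energy. With the second model, the barrier, counted from the separated molecules, rises by 1.2 kcal/mol on the way from the gas phase into the SMD (solvation model based on density) continuum model of acetonitrile, at B3LYP-D3(BJ)/def2-SVP, in electronic energy. Turning to toluene, the barrier, counted from the separated molecules, rises by 1.2 kcal/mol on the way from the gas phase into a conductor-like polarizable continuum model of toluene, at B3LYP-D3(BJ)/def2-SVP, in electronic energy. Likewise, the barrier, counted from the separated molecules, moves by 0.7 kcal/mol on the way from the gas phase into the SMD (solvation model based on density) continuum model of toluene, at B3LYP-D3(BJ)/def2-SVP, in electronic energy: the two values count as about the same.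

The step leads to the aldehyde and the amine. It shows a reaction energy that comes to -14.2 kcal/mol in electronic energy between the minima at the two ends of the path at ωB97M-V/def2-TZVP//B3LYP-D3(BJ)/def2-SVP in the gas phase. The path also has a reaction energy that comes to -14.0 kcal/mol in electronic energy between the minima at the two ends of the path at B3LYP-D3(BJ)/def2-SVP in the gas phase. The step has a reaction energy that comes to -12.4 kcal/mol in electronic energy between the separate, relaxed molecules of the two sides at ωB97M-V/def2-TZVP//B3LYP-D3(BJ)/def2-SVP in the gas phase. The blind forecast of -8.0 kcal/mol for the reaction energy in electronic energy between the separate, relaxed molecules of the two sides at ωB97M-V/def2-TZVP//B3LYP-D3(BJ)/def2-SVP in the gas phase came out 4.4 kcal/mol too high.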